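The forecaster thought of one thing on seeing the structures: which ends of the two molecules would meet. The drawing is `COC(=O)C[N+:1](=[CH2:8])[O-:9].CC(=O)[C:7](C)=[CH2:4]>>COC(=O)C[N:1]1[CH2:8][CH2:4][C@:7](C)(C(C)=O)[O:9]1`.

The step drawn here, read from left to right, is a 1,3-dipolar cycloaddition of a nitrone to an alkene. Partner A is `[CH2:8]=[N+:1]([O-:9])CC(=O)OC`, which bears N1, C8 and O9, and partner B is `[CH2:4]=[C:7](C)C(C)=O`, which bears C4 and C7.

Which bonds change? Read off the drawing, two bonds form, C8-C4 and O9-C7, and C8-N1 and C4-C7 each drop to a single bond. The new ring holds N1, C8, C4, C7 and O9. C7 carries a methyl group and the acetyl group, while C4 is a bare methylene end.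

What should the transition state look like? The forecaster reasoned that the acetyl group would draw electron density from the alkene. It concluded that C8-C4 should lead and be clearly shorter than O9-C7. It argued that O9-C7 would lag because that bond must form a quaternary centre next to the methyl and acetyl groups. The forecaster expected both forming bonds to be still long at an early transition state. It guessed a length for each bond on those lines.

How high should the barrier be? The forecaster thought the acetyl group would lower it. It thought that building a quaternary carbon would hold it up. It guessed one figure for the climb from the complex of the two partners.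

What does the calculation give for the climb? Unless something else is named, barriers are counted from the complex of the two partners and given in electronic energy, in the gas phase, at ωB97M-V/def2-TZVP//B3LYP-D3(BJ)/def2-SVP. On the geometries optimised at B3LYP-D3(BJ)/def2-SVP, the saddle point's and those of the minima on both sides, the barrier in electronic energy above the complex of the two partners in the gas phase comes to 11.1 kcal/mol at B3LYP-D3(BJ)/def2-SVP, 13.7 kcal/mol at B3LYP-D3(BJ)/def2-TZVP, 15.3 kcal/mol at M06-2X/6-311+G(d,p), 15.7 kcal/mol at ωB97X-D/def2-TZVP and 15.7 kcal/mol at ωB97M-V/def2-TZVP. The blind forecast of 14.0 kcal/mol for the barrier in electronic energy above the complex of the two partners at ωB97M-V/def2-TZVP//B3LYP-D3(BJ)/def2-SVP in the gas phase came out 1.7 kcal/mol too low, which counts as a hit.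

What is the saddle point like? It is exo, with the acetyl carbonyl group s-cis to the C4-C7 double bond. It carries a single imaginary frequency of 445i cm-1, and of the stretching of the two forming bonds in the imaginary mode, C8-C4 makes up 89%. The structure there has C8-C4 measuring 2.02 Å at the transition state. The forecast of 2.15 Å for C8-C4 came out 0.13 Å too long, which counts as a hit. The oxygen bond shows O9-C7 measuring 2.35 Å. The forecast of 2.40 Å for O9-C7 came out 0.05 Å too long, which counts as a hit. The product end of the path has C8-C4 measuring 1.53 Å at the product end of the path and O9-C7 measuring 1.42 Å.

What does reaching that geometry cost each partner? Partner A pays an electronic distortion energy of partner A of 12.9 kcal/mol at B3LYP-D3(BJ)/def2-SVP in the gas phase. Partner B pays an electronic distortion energy of partner B of 11.3 kcal/mol at B3LYP-D3(BJ)/def2-SVP in the gas phase. Against this stands an electronic interaction energy of -24.3 kcal/mol between the two distorted partners at the transition state at B3LYP-D3(BJ)/def2-SVP in the gas phase.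

Which pair of frontier orbitals lies closer? The gap from the HOMO of partner A to the LUMO of partner B at B3LYP-D3(BJ)/def2-SVP, 4.8 eV, is smaller than the gap from the HOMO of partner B to the LUMO of partner A at B3LYP-D3(BJ)/def2-SVP, 5.9 eV.

And where does the path end? It ends with a reaction energy that comes to -31.2 kcal/mol between the minima at the two ends of the path, in electronic energy at ωB97M-V/def2-TZVP//B3LYP-D3(BJ)/def2-SVP in the gas phase.

How far have the bonds come at the saddle point? Bond orders are Wiberg bond orders in the IAO basis and charges are IAO charges, at B3LYP-D3(BJ)/def2-SVP. The two forming bonds stand with C8-C4 with a bond order of 0.48 at the transition state and O9-C7 with a bond order of 0.24. The bonds of the two partners stand with C8-N1 with a bond order of 1.32, C4-C7 with a bond order of 1.44 and N1-O9 with a bond order of 1.24. C8-C4 has made 47% of its change in bond order, and O9-C7 has made 25% of its change in bond order. Along the path O9-C7 lags behind C8-C4, and the path runs in one stage. On average the two forming bonds stand at 36% of their change in bond order at the transition state. The blind forecast that the transition state would be early holds: the saddle point is early.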